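`C/[N:7]=[N:2]\[CH3:8]`

In dimethyldiazene a methyl group sits on each of the two doubly bonded nitrogens: C8, with its hydrogen H8, on N2, and an unlabelled methyl carbon on N7, the neighbour of N2. The reaction as drawn is `C/[N:7]=[N:2]\[CH3:8]>>C/[N:7]=[NH+:2]\[CH2-:8]`. The bonds that change in this step: a hydrogen-nitrogen bond forms and a carbon-hydrogen bond breaks; the members of its class, steps that start from one molecule, drawn from two public data sets and recomputed here, share this pattern. Of a structure only the changing bonds, and which of them have an atom in common, decide on membership; 9 non-hydrogen atoms is the largest member's size.

The reactant is a single neutral molecule with no formal charge on any atom, its two methyl groups drawn cis across N2-N7. H8 is one of the three hydrogens on C8, and its destination is N2, the nitrogen to which C8 is already bonded. N2-H8 forms and C8-H8 breaks in the same step, so the hydrogen passes between two atoms that are directly joined. At the saddle point C8, N2 and H8 form a ring of three atoms, and N7 lies outside that ring. The product `[CH2-:8]/[NH+:2]=[N:7]\C` is new in the bond N2-H8 and in its formal charges: N2 now bears the former H8 and a positive charge, while C8, a methylene end with two hydrogens, bears a negative charge. These two charges sit on adjacent atoms, and the molecule as a whole carries no net charge.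

In this class one molecule passes through the saddle point; level, geometries and harmonic frequencies: B3LYP-D3(BJ)/def2-SVP, gas phase; both barriers count from the minimum at the reactant end of the path. A barrier with zero-point energy is the electronic barrier plus the change in the energy that vibrations retain at absolute zero. This step has an electronic barrier of 57.6 kcal/mol; with zero-point energy it stands at 54.8 kcal/mol: a correction of -2.8 kcal/mol. 197 steps counted for the class: a median correction of -3.7 kcal/mol, four in five between -4.3 kcal/mol and -3.2 kcal/mol; this step's correction lies over that range. With 3.7 kcal/mol taken off, the electronic barrier met the barrier with zero-point energy within 0.6 kcal/mol in at least four of five counted steps; the same serves for a further step of the class. On this step the rule predicts 53.9 kcal/mol, the calculation finds 54.8 kcal/mol, 0.9 kcal/mol away, outside the margin.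

How often such an estimate holds was counted on some computed cases of the class; for further cases it may hold less often.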